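Look at the two structures and ask what sits on the atoms that will react. On one side you have `C[S:7]C1CC1`, a sulfide whose sulfur, S7, carries a methyl group and a cyclopropyl group and has no bond to oxygen. On the other side stands `[O:2]=[C:3]([O:5][OH:6])c1ccc(F)cc1`, a peroxy acid. What is attached to its carbonyl carbon, C3? You find a para-fluorophenyl group, the doubly bonded O2, and the singly bonded O5. O5 is bonded to O6, and O6 carries the hydrogen H6.

Written out with labels, the reaction is `C[S:7]C1CC1.Fc1ccc([C:3](=[O:2])[O:5][OH:6])cc1>>C[S@:7](C1CC1)=[O:6].Fc1ccc([C:3]([OH:2])=[O:5])cc1`.

What has changed between the two sides? Take the atoms one at a time. O6 starts in the peroxy unit and ends on sulfur, so the sulfide has become the sulfoxide `C[S@@:7](=[O:6])C1CC1`, drawn with one configuration at S7. S7 keeps its two carbons and gains O6: S7-O6 forms and O6-O5 breaks.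

And where does H6 go? It stays on the acid side, moving from O6 to O2: O6-H6 breaks and H6-O2 forms.

That leaves the two carbon-oxygen bonds at C3. O5 is singly bonded to C3 in the peroxy acid and doubly bonded in the product `[O:5]=[C:3]([OH:2])c1ccc(F)cc1`, so O5-C3 rises to a double bond. O2 goes the other way: C3-O2 drops to a single bond, and O2 now carries the former H6. Both oxygens stay on C3, and the carboxylic acid has them in swapped roles. The fluorine, the methyl group and the cyclopropyl group stand as drawn on both sides.

How many saddle points does all this take? One: two bonds form, two break and two change their order, all in the same step.

No structure was relaxed in a solvent: each number there rests on single points at the gas-phase geometries and is set against the gas phase; energies are electronic, at B3LYP-D3(BJ)/def2-SVP, the barrier counted from the complex of the two partners; 0.5 kcal/mol or less counts as about the same.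

For this transfer of O6 to S7 the calculation gives a barrier of 10.8 kcal/mol in the gas phase.

Acetonitrile lowers the barrier by 2.3 kcal/mol in the conductor-like model and lowers it by 1.3 kcal/mol in SMD.

Toluene lowers the barrier by 1.2 kcal/mol in the conductor-like model and lowers it by 0.6 kcal/mol in SMD.

Of the two solvents in the conductor-like model, acetonitrile gives the lower barrier, by 1.1 kcal/mol.

Charges are IAO charges.

The named atoms are S7 of the sulfide and C3, O2, O5, O6 and H6 of the peroxy acid, and at them S7-O6 and H6-O2 form, O6-H6 and O6-O5 break, O5-C3 rises to a double bond and C3-O2 drops to a single bond.

Signs aside, the named atoms bear 0.59 e more charge at the transition state than at the reactant end of the path.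

Of every 100 steps computed alike whose named atoms bear over 0.10 e more charge, signs aside, at the transition state, acetonitrile in the conductor-like model lowers the barrier in 62, leaves it about the same in 21 and raises it in 17: this step is one of the 62 with the lower barrier; in SMD acetonitrile lowers this step's barrier.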